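One molecule, `C[C:5]#[N+:1][CH2-:3]`, carries a methyl group on C5. N1 stands between C5 and the methylene carbon C3, with a formal positive charge on N1 and a formal negative charge on C3. The other molecule, `C[C:7]#[C:8]c1cccc([N+](=O)[O-])c1`, is an internal alkyne: C7 bears a methyl group, and C8 bears a benzene ring with a nitro group in the meta position. The two alkyne carbons carry different substituents. C5 and C3 differ as well, so the two molecules can join in two orientations.

Path 2 is drawn as `C[C:5]#[N+:1][CH2-:3].C[C:7]#[C:8]c1cccc([N+](=O)[O-])c1>>C[C:5]1=[N:1][CH2:3][C:7](C)=[C:8]1c1cccc([N+](=O)[O-])c1`. Here C5-C8 forms and C3-C7 forms, and the product `C[C:5]1=[N:1][CH2:3][C:7](C)=[C:8]1c1cccc([N+](=O)[O-])c1` has the aryl-bearing carbon C8 bonded to C5 and the methyl-bearing carbon C7 bonded to C3. Path 1 is drawn as `C[C:5]#[N+:1][CH2-:3].C[C:7]#[C:8]c1cccc([N+](=O)[O-])c1>>C[C:5]1=[N:1][CH2:3][C:8](c2cccc([N+](=O)[O-])c2)=[C:7]1C`. Here C5-C7 forms and C3-C8 forms, and the product `C[C:5]1=[N:1][CH2:3][C:8](c2cccc([N+](=O)[O-])c2)=[C:7]1C` has C7 bonded to C5 and C8 bonded to C3. Both products are five-membered rings with two new carbon-carbon bonds. In the product of path 2 the aryl group stands on the ring carbon next to the methyl-bearing C5, and in the product of path 1 it stands on the ring carbon next to the methylene carbon C3.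

From these structures the forecaster reasoned that C3 would be the nucleophilic end of the dipole and C5 the electrophilic end, which is probably mistaken: in a simple nitrile ylide the nucleophilic end is usually the nitrile carbon, here C5. It thought that the nitroaryl ring would be the only substituent able to accept electron density from the dipole. The forecaster expected that charge pushed into the alkyne would be best accommodated on C8. It reasoned that C3 would then have to bond to C7, as on path 2. The forecaster argued that path 1 would place the developing charge on C7, next to a weakly donating methyl group. The forecaster judged that the aryl ring next to the methyl group on C5 would carry a small penalty. The forecaster expected that the electronic preference would outweigh it and that path 2 would have the lower barrier.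

The level is ωB97M-V/def2-TZVP//B3LYP-D3(BJ)/def2-SVP in the gas phase and the energies are given in electronic energy, unless something else is named; a barrier is counted from the separated molecules. On the two barriers, the blind forecast that path 2 would have the lower barrier does not hold: the barrier in electronic energy above the separated molecules at ωB97M-V/def2-TZVP//B3LYP-D3(BJ)/def2-SVP in the gas phase on path 1, 8.5 kcal/mol, and that on path 2, 8.3 kcal/mol, are about the same.

The next question is what the two saddle points look like. Bond orders are Wiberg bond orders in the IAO basis and charges are IAO charges, at B3LYP-D3(BJ)/def2-SVP. The transition state is early in both paths. The forming bonds of path 2 can be followed through its saddle point: C3-C7 has covered 22% of the way to its product bond order at the transition state of path 2, and C5-C8 has covered 16% of the way to its product bond order. The new bonds of the other orientation come next: C5-C7 has covered 22% of the way to its product bond order at the transition state of path 1, and C3-C8 has covered 15% of the way to its product bond order.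

Set side by side, the barrier in electronic energy above the separated molecules at ωB97M-V/def2-TZVP//B3LYP-D3(BJ)/def2-SVP in the gas phase of path 2 and that of path 1 lie 0.2 kcal/mol apart, which counts as about the same. Path 2 and path 1 lie too close to name a winner.

The two ends of the dipole can now be compared across the paths. For the methyl-bearing end, the charge on C5 at the transition state of path 1, 0.06 e, and that at the transition state of path 2, 0.07 e, are about the same. For the methylene end, the charge on C3 at the transition state of path 1, -0.23 e, is more positive than that at the transition state of path 2, -0.27 e. The alkyne carbons complete the comparison. Path 1 has C7 with a charge of -0.03 e at the transition state of path 1 and C8 with a charge of -0.11 e. By these charges, the forecast that path 1 would place the developing charge on C7 does not hold: C8 is the more negative of the two. Path 2 has C7 with a charge of -0.05 e at the transition state of path 2 and C8 with a charge of -0.10 e.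

Over the whole reaction, the reaction energy in electronic energy between the separate, relaxed molecules of the two sides at ωB97M-V/def2-TZVP//B3LYP-D3(BJ)/def2-SVP in the gas phase on path 1, -95.3 kcal/mol, and that on path 2, -95.1 kcal/mol, are about the same. One further pair of barriers remains: the barrier in electronic energy above the separated molecules at B3LYP-D3(BJ)/def2-SVP in the gas phase on path 1, 5.0 kcal/mol, and that on path 2, 5.0 kcal/mol, are about the same.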